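Note to self: read the structures before touching any number. The step as drawn is `C[C:7](=O)[N:9](C)/[C:8](C)=[N:6]/c1cccc(Cl)c1>>C[C:7](=O)[N:6](c1cccc(Cl)c1)/[C:8](C)=[N:9]/C`. On the left, N9 carries a methyl group and the acetyl carbon C7, while N6 carries the chlorophenyl ring. C8 sits between the two nitrogens and bears its own methyl group. On the right, C7 sits on N6 beside the ring, and N9 keeps only its methyl group and C8. So C7-N6 forms and C7-N9 breaks, N9-C8 rises to a double bond, and C8-N6 drops to a single bond.

As drawn, from left to right, this step is a 1,3-shift of an acyl group between the two nitrogens of an amidine.

The forecaster pictured a cyclic arrangement of C7, N9, C8 and N6 at the saddle point. It reasoned that C7 would be forced toward a tetrahedral geometry with two partial bonds to nitrogen, at a cost to the amide of the reactant. It expected N6 to be a poor nucleophile, since its lone pair would be partly shared with the chlorophenyl ring. The forecaster concluded that the barrier would be set by these costs.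

Energies are given in electronic energy at ωB97M-V/def2-TZVP//B3LYP-D3(BJ)/def2-SVP in the gas phase, unless something else is named, and a barrier is counted from the reactant at its lowest located minimum. The calculation gives the step a barrier in electronic energy above the reactant at its lowest located minimum at ωB97M-V/def2-TZVP//B3LYP-D3(BJ)/def2-SVP in the gas phase that comes to 31.4 kcal/mol. The blind forecast of 31.0 kcal/mol for the barrier in electronic energy above the reactant at its lowest located minimum at ωB97M-V/def2-TZVP//B3LYP-D3(BJ)/def2-SVP in the gas phase was 0.4 kcal/mol too low, which counts as a hit.

Now the kinds of energy, one at a time. With zero-point energy in, the step has a barrier in electronic energy with zero-point energy above the reactant at its lowest located minimum at ωB97M-V/def2-TZVP//B3LYP-D3(BJ)/def2-SVP in the gas phase that comes to 29.6 kcal/mol. Going from electronic energy to electronic energy with zero-point energy at B3LYP-D3(BJ)/def2-SVP in the gas phase lowers the barrier, counted from the reactant at its lowest located minimum, by 1.8 kcal/mol.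

The enthalpy of activation is the difference in enthalpy between the saddle point and the reactant, meaning the electronic energy with vibrational, thermal and pressure-volume terms put on top. For this step that term gives a barrier in enthalpy above the reactant at its lowest located minimum at ωB97M-V/def2-TZVP//B3LYP-D3(BJ)/def2-SVP in the gas phase that comes to 29.6 kcal/mol. Going from electronic energy to enthalpy at B3LYP-D3(BJ)/def2-SVP in the gas phase lowers the barrier, counted from the reactant at its lowest located minimum, by 1.8 kcal/mol.

Free energy in its harmonic form gives a barrier in free energy (harmonic, 1 atm) above the reactant at its lowest located minimum at ωB97M-V/def2-TZVP//B3LYP-D3(BJ)/def2-SVP in the gas phase that comes to 30.8 kcal/mol. Going from electronic energy to free energy (harmonic, 1 atm) at B3LYP-D3(BJ)/def2-SVP in the gas phase moves the barrier, counted from the reactant at its lowest located minimum, by 0.6 kcal/mol, which counts as about the same. The Grimme treatment of low modes leaves a barrier in free energy (low modes after Grimme, 1 atm) above the reactant at its lowest located minimum at ωB97M-V/def2-TZVP//B3LYP-D3(BJ)/def2-SVP in the gas phase that comes to 29.9 kcal/mol. Going from electronic energy to free energy (low modes after Grimme, 1 atm) at B3LYP-D3(BJ)/def2-SVP in the gas phase lowers the barrier, counted from the reactant at its lowest located minimum, by 1.5 kcal/mol. The other standard state brings a barrier in free energy (harmonic, 1 M) above the reactant at its lowest located minimum at ωB97M-V/def2-TZVP//B3LYP-D3(BJ)/def2-SVP in the gas phase that comes to 30.8 kcal/mol. With the low modes treated after Grimme, that standard state brings a barrier in free energy (low modes after Grimme, 1 M) above the reactant at its lowest located minimum at ωB97M-V/def2-TZVP//B3LYP-D3(BJ)/def2-SVP in the gas phase that comes to 29.9 kcal/mol.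

Then the zero of the count. The minimum at the reactant end of the path is a starting point of its own, and from there the calculation has a barrier in electronic energy above the minimum at the reactant end of the path at ωB97M-V/def2-TZVP//B3LYP-D3(BJ)/def2-SVP in the gas phase that comes to 30.7 kcal/mol.

Last, where the step leads. On the reaction energy the forecaster reasoned that the acetyl on the methyl-bearing nitrogen would make the stronger amide. In the product the ring should compete with the carbonyl for the lone pair of N6, and the forecaster mistakenly took the chloro group to make the ring a poorer partner, though a meta chloro group makes it a better acceptor of that lone pair. The forecaster concluded that the step would be uphill, with the reactant favoured.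

The step has a reaction energy in electronic energy between the separate, relaxed molecules of the two sides at ωB97M-V/def2-TZVP//B3LYP-D3(BJ)/def2-SVP in the gas phase that comes to 5.2 kcal/mol. The blind forecast of 3.0 kcal/mol for the reaction energy in electronic energy between the separate, relaxed molecules of the two sides at ωB97M-V/def2-TZVP//B3LYP-D3(BJ)/def2-SVP in the gas phase was 2.2 kcal/mol too low. The path has a reaction energy in electronic energy between the minima at the two ends of the path at ωB97M-V/def2-TZVP//B3LYP-D3(BJ)/def2-SVP in the gas phase that comes to 4.6 kcal/mol. The path also shows a reaction energy in electronic energy between the minima at the two ends of the path at B3LYP-D3(BJ)/def2-SVP in the gas phase that comes to 5.4 kcal/mol.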